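A: We stand at the reactant end of the path, with the open chain. The reaction as drawn is `CC(C)(C)O/[C:5]([CH:4]=[CH2:9])=[CH:7]/[CH:8]=[C:3]=O>>CC(C)(C)O[C:5]1=[CH:4][CH2:9][C:3](=O)[CH:8]=[CH:7]1`.

B: Read me the chain.

A: Start at the methylene end. C9 is doubly bonded to C4, and C4 is singly bonded to C5. C5 carries the tert-butoxy group and is doubly bonded to C7. C7 is singly bonded to C8, C8 is doubly bonded to C3, and C3 is doubly bonded to the oxygen.

B: Which atoms carry hydrogen?

A: C9 carries two, C4, C7 and C8 carry one each, and C3 and C5 carry none. The same count holds on both sides of the arrow, so no hydrogen moves.

A: As drawn, from left to right, this step is a six-electron ring closure of a dienylketene to a cyclohexa-2,4-dienone.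

B: What does the drawing demand of the bonds?

A: The drawn product `CC(C)(C)O[C:5]1=[CH:4][CH2:9][C:3](=O)[CH:8]=[CH:7]1` holds a six-membered ring. C3-C9 forms and closes it. C4-C9 drops to a single bond, and C5-C4 rises to a double bond. C7-C5 drops to a single bond, C8-C7 rises to a double bond, and C3-C8 drops to a single bond. No bond breaks. The oxygen stays doubly bonded to C3, and the tert-butoxy group stays on C5.

B: Then we follow the path. What are the terms?

A: For the bonds, bond orders are Wiberg bond orders in the IAO basis and charges are IAO charges. For the energies, barriers are counted from the minimum at the reactant end of the path; unless something else is named they are given in electronic energy, in the gas phase, at B3LYP-D3(BJ)/def2-SVP.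

B: Take C3 and C9, the two carbons that must join.

A: At 25% of the stretch of the path in which the bonds change the electronic energy at B3LYP-D3(BJ)/def2-SVP in the gas phase is 6.1 kcal/mol above the minimum at the reactant end of the path, with C3-C9 at 2.35 Å (bond order 0.16).

B: Where does the transition state lie?

A: The transition state comes at 38% of the stretch of the path in which the bonds change. Judged by how far the bond changes have come, the transition state is early.

B: How high does the path go?

A: The calculation gives a barrier in electronic energy above the minimum at the reactant end of the path at B3LYP-D3(BJ)/def2-SVP in the gas phase that comes to 7.1 kcal/mol. Beside it stands a barrier in electronic energy above the minimum at the reactant end of the path at ωB97M-V/def2-TZVP//B3LYP-D3(BJ)/def2-SVP in the gas phase that comes to 10.6 kcal/mol.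

B: Does the path break up into stages?

A: The path runs in one stage.

B: At which point has C3-C9 come to the middle of its change?

A: C3-C9 reaches half of its change at 54% of the stretch of the path in which the bonds change.

B: Back to C3 and C9, then, on the descent.

A: At 94% of the stretch of the path in which the bonds change the electronic energy at B3LYP-D3(BJ)/def2-SVP in the gas phase is 19.9 kcal/mol below the minimum at the reactant end of the path, with C3-C9 at 1.67 Å (bond order 0.89). At 94% of that stretch the path is not yet at its end: the energy there lies 9.5 kcal/mol above the minimum at the product end of the path. The step carries a reaction energy of -29.4 kcal/mol in electronic energy between the minima at the two ends of the path at B3LYP-D3(BJ)/def2-SVP in the gas phase.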